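Question: how high is the barrier of this ring-forming addition, how long are the two forming bonds at its transition state, and where along the way does that transition state lie?

The forecaster could see the two drawn molecules, the product, the list of bonds that change, and the method that was to be applied; no energy, no length and no bond order was available to it. The reaction as drawn is `CC(=O)[N-:3][N+:5](C)=[CH2:2].CC(=O)N[CH:8]=[CH2:1]>>CC(=O)N[C@H:8]1[N:3](C(C)=O)[N:5](C)[CH2:2][CH2:1]1`. To fix the names, partner A is `[CH2:2]=[N+:5](C)[N-:3]C(C)=O`, which bears C2, N3 and N5, and partner B is `[CH2:1]=[CH:8]NC(C)=O`, which bears C1 and C8. In partner A the methylene carbon C2 is doubly bonded to N5, which carries a methyl group and the formal positive charge. The neighbouring N3 carries the formal negative charge and an acetyl group. In partner B the terminal methylene carbon C1 is doubly bonded to C8, and C8 carries the nitrogen of an acetamido group. On the way to the product C2-C1 forms and N3-C8 forms. The product therefore holds a five-membered ring with two adjacent nitrogen atoms. In the drawn product C2-N5 drops to a single bond and C1-C8 drops to a single bond.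

The forecaster reasoned from the polarity of the two molecules. It reasoned that C2 should be the electrophilic end of partner A, since the positive N5 and the acyl group on N3 would pull electron density away from it. It thought that C1 would be the nucleophilic end of partner B, because the amide nitrogen on C8 would push density toward C1. The forecaster concluded that the carbon-carbon contact should be the tighter one at the transition state. The nitrogen-carbon contact was expected to stay considerably longer, since it would join an acyl-stabilised nitrogen to a carbon that already bears an amide nitrogen. For the barrier, the forecaster argued that both molecules should be reactive toward each other. It reasoned that the cost would lie in distorting partner A and in twisting partner B out of conjugation. The forecaster assumed that the binding of the complex would have to be overcome on top of that. With one bond pictured as advanced and the other as long, the forecaster judged that the overall degree of bonding should sit midway between the two ends of the path, so it expected a central transition state.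

Now the calculation, beginning with geometry. For the path as a whole, the path has a single stage, and its endo saddle point has a single imaginary frequency of 314i cm-1. The optimised saddle point has C2-C1 measuring 2.32 Å at the transition state. On this carbon-carbon distance, the forecast of 2.05 Å for C2-C1 is 0.27 Å shorter than the calculated value. The other contact appears as N3-C8 measuring 2.36 Å. The forecast of 2.45 Å for N3-C8 is 0.09 Å longer than the calculated value and counts as a hit. For scale, the finished ring has C2-C1 measuring 1.54 Å at the product end of the path and N3-C8 measuring 1.48 Å.

The next question is the height of the climb. A word on conventions: what follows is electronic energy at ωB97M-V/def2-TZVP on geometries from B3LYP-D3(BJ)/def2-SVP in the gas phase wherever nothing else is named, with each barrier counted from the complex of the two partners. The computed climb amounts to a barrier of 10.7 kcal/mol in electronic energy above the complex of the two partners at ωB97M-V/def2-TZVP//B3LYP-D3(BJ)/def2-SVP in the gas phase. Set against that number, the blind forecast of 16.0 kcal/mol for the barrier in electronic energy above the complex of the two partners at ωB97M-V/def2-TZVP//B3LYP-D3(BJ)/def2-SVP in the gas phase lies 5.3 kcal/mol over the calculated value. Beyond the saddle point the ring closure comes with a reaction energy of -52.4 kcal/mol in electronic energy between the minima at the two ends of the path at ωB97M-V/def2-TZVP//B3LYP-D3(BJ)/def2-SVP in the gas phase.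

What remains is the position of the transition state between the two ends, which is read from bond orders. Here by bond order is meant the Wiberg bond order in the IAO basis, by charge the IAO charge, at B3LYP-D3(BJ)/def2-SVP. The forming bonds appear as C2-C1 with a bond order of 0.32 at the transition state and N3-C8 with a bond order of 0.19. The other two changing bonds appear as C2-N5 with a bond order of 1.42 and C1-C8 with a bond order of 1.56. As a share of the whole way, the two forming bonds have made 26% of their change in bond order on average. As to position, the blind forecast that the transition state would be central does not hold: the transition state is early.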